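`c1cc([C:1](c2ccncc2)=[CH:5][CH2:7][N:2]=[N+:6]=[N-:4])ccn1`

Two pyridine rings sit on C1, each bonded through the ring carbon opposite its nitrogen, and C5 next to it bears one hydrogen: `c1cc([C:1](c2ccncc2)=[CH:5][CH2:7][N:2]=[N+:6]=[N-:4])ccn1>>c1cc([C:1](c2ccncc2)([N:4]=[N+:6]=[N-:2])[CH:5]=[CH2:7])ccn1`.

The step drawn here, read from left to right, is a [3,3]-sigmatropic shift of an allylic azide (Winstein rearrangement).

What is the molecule on the left? Reactant `[N-:4]=[N+:6]=[N:2][CH2:7][CH:5]=[C:1](c1ccncc1)c1ccncc1` is built outward from C1, which carries its two rings and a double bond to C5. C5 has a single bond to C7, a methylene carbon. C7 holds the azide group through N2. Along that group the atoms run N2, N6, N4, with the formal positive charge on N6 and the formal negative charge on the outer atom N4.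

What is the molecule on the right? Product `[CH2:7]=[CH:5][C:1]([N:4]=[N+:6]=[N-:2])(c1ccncc1)c1ccncc1` has C1 bonded to four atoms: a carbon of each ring, C5 and N4. C5 has a double bond to C7, now a methylene end with no nitrogen on it. The azide group is attached to C1 through N4, and its atoms run N4, N6, N2, with the formal positive charge on N6 and the formal negative charge on the outer atom N2.

Which bonds are new, and which are gone? N4-C1 forms, between the carbon bearing the rings and the nitrogen that stood at the outer end of the azide group in the reactant. N2-C7 breaks. The two carbons at these bonds are both joined to C5, and the two nitrogens are both joined to N6. C7-C5 rises to a double bond, and C5-C1 drops to a single bond.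

Both levels are run on one set of geometries, from B3LYP-D3(BJ)/def2-SVP; each reaction energy is taken between the reactant and the product, each at its lowest located minimum; all energies are electronic energies in the gas phase. The reaction energy of this step is 5.3 kcal/mol at M06-2X/def2-TZVP, 4.4 kcal/mol at ωB97M-V/def2-TZVP: a shift of -0.9 kcal/mol. Within the class, over 108 counted steps, the shift has its median at -0.7 kcal/mol; -1.0 kcal/mol to -0.1 kcal/mol holds eight of ten; this step is among those counted and lies inside that span. On a further step of the class, the estimate of the reaction energy at ωB97M-V/def2-TZVP is the value at M06-2X/def2-TZVP less 0.7 kcal/mol, allowing 0.6 kcal/mol (how far that span reaches from its median); the margin is on the shift between the two levels alone, not on how accurate either level is. Applied to this step, the rule turns 5.3 kcal/mol into 4.6 kcal/mol (less 0.7 kcal/mol), where ωB97M-V/def2-TZVP gives 4.4 kcal/mol, 0.2 kcal/mol away, inside the margin.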